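In `OC/[C:5](=[CH:4]\CCCC[CH:2]=[CH2:1])[CH:9]=[CH2:3]>>OC[C:5]1=[CH:9][CH2:3][CH2:1][C@@H:2]2CCCC[C@H:4]21`, which bonds have to be made and which have to be broken? Bond C4-C2 forms and bond C3-C1 forms. Bond C4-C5 drops to a single bond, bond C9-C3 drops to a single bond and bond C2-C1 drops to a single bond, while bond C5-C9 rises to a double bond. The drawing shows a chain of four carbons, C4, C5, C9 and C3, with two double bonds and the hydroxymethyl group on C5, and four methylene groups tie C4 to C2.

As drawn, from left to right, this step is an intramolecular Diels-Alder reaction.

What does the drawn product contain? It has two six-membered rings. One holds C1, C2, C3, C4, C5 and C9, and the other holds C2, C4 and the four methylene carbons.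

Where was the path located? The saddle point and the minima on both sides were optimised at B3LYP-D3(BJ)/def2-SVP in gas phase. The optimised saddle point has its two rings meeting at C4-C2, and the ring fusion there is trans. Every other level below is a single point on those geometries.

That leaves three open questions. How high is the barrier at each level? What reaction energy does each level assign? How far does each barrier stand from the one at the geometry's own level?

The barriers come first. For the numbers that follow, unless the sentence names something else, read every energy as electronic energy at B3LYP-D3(BJ)/def2-SVP in the gas phase and every barrier as measured from the reactant at its lowest located minimum. The calculation starts the series with a barrier of 19.8 kcal/mol above the reactant at its lowest located minimum, in electronic energy at B3LYP-D3(BJ)/def2-SVP in the gas phase. The next single point keeps the basis set and assigns the step a barrier of 24.3 kcal/mol above the reactant at its lowest located minimum, in electronic energy at B3LYP/def2-SVP//B3LYP-D3(BJ)/def2-SVP in the gas phase. A change of basis set brings a barrier of 22.7 kcal/mol above the reactant at its lowest located minimum, in electronic energy at B3LYP-D3(BJ)/def2-TZVP//B3LYP-D3(BJ)/def2-SVP in the gas phase. The last level in the series has its own functional and its own basis set, and there the step carries a barrier of 24.0 kcal/mol above the reactant at its lowest located minimum, in electronic energy at M06-2X/6-311+G(d,p)//B3LYP-D3(BJ)/def2-SVP in the gas phase.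

What separates the two ends of the path? The closure of both rings has a reaction energy of -43.0 kcal/mol between the reactant and the product, each at its lowest located minimum, in electronic energy at B3LYP-D3(BJ)/def2-SVP in the gas phase. In the same order of levels, the next entry is a reaction energy of -40.5 kcal/mol between the reactant and the product, each at its lowest located minimum, in electronic energy at B3LYP/def2-SVP//B3LYP-D3(BJ)/def2-SVP in the gas phase. Then comes a reaction energy of -36.5 kcal/mol between the reactant and the product, each at its lowest located minimum, in electronic energy at B3LYP-D3(BJ)/def2-TZVP//B3LYP-D3(BJ)/def2-SVP in the gas phase. The series closes with a reaction energy of -44.2 kcal/mol between the reactant and the product, each at its lowest located minimum, in electronic energy at M06-2X/6-311+G(d,p)//B3LYP-D3(BJ)/def2-SVP in the gas phase.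

The last question concerns the distance of each barrier from the geometry's own level. For the level with the same basis set, from B3LYP-D3(BJ)/def2-SVP to B3LYP/def2-SVP//B3LYP-D3(BJ)/def2-SVP the barrier, counted from the reactant at its lowest located minimum, rises by 4.5 kcal/mol; both barriers are in electronic energy in the gas phase. For the level with the other basis set, from B3LYP-D3(BJ)/def2-SVP to B3LYP-D3(BJ)/def2-TZVP//B3LYP-D3(BJ)/def2-SVP the barrier, counted from the reactant at its lowest located minimum, rises by 2.9 kcal/mol; both barriers are in electronic energy in the gas phase. For the closing level of the series, from B3LYP-D3(BJ)/def2-SVP to M06-2X/6-311+G(d,p)//B3LYP-D3(BJ)/def2-SVP the barrier, counted from the reactant at its lowest located minimum, rises by 4.2 kcal/mol; both barriers are in electronic energy in the gas phase.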